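The step is drawn as `C[C@@H]1C([C@H](CCC1)C)Oc1c(C(=O)OCC)[c:2](=[O:9])[nH:8]c(c1)Cc1ccccc1.[OH2:5]>>C1[C@H](C)C(Oc2cc([n:8][c:2](c2C(OCC)=O)[OH:9])Cc2ccccc2)[C@@H](C)CC1.[OH2:5]`. The substrate is built on a six-membered ring that holds one nitrogen. That nitrogen, N8, carries H8 and is bonded to C2, and C2 carries O9 as its carbonyl oxygen. The ring carbon next to C2 bears an ethyl ester group, the next ring carbon bears an ether oxygen to a dimethylcyclohexyl ring, and the ring carbon next to N8 bears a benzyl group. The water carries H5 on O5. In the product, N8 has lost H8, O9 carries the former H5 and O5 carries the former H8. The bonds O9-H5 and H8-O5 form, while N8-H8 and H5-O5 break. What happens here is a proton shift from a nitrogen to the oxygen of the carbonyl group beside it, with water carrying the proton.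

The forecaster saw the structures, the bonds that change, the method and the questions, and no number. The forecaster pictured one water bridging H8 and O9. The forecaster reasoned that a shift without the water would be very costly. It reasoned that the water bridge would relieve that cost. The forecaster expected a barrier to remain, because the two good contacts between the partners should become distorted and neutral water should be a poor acid and base in the gas phase. The forecaster reasoned that the ester group would withdraw electron density, and that this would make H8 more acidic and O9 less basic. It expected the alkoxy group to offset this in part by donating electron density. The forecaster judged the benzyl group and the dimethylcyclohexyl ether to be remote spectators. It expected the ester carbonyl to help the product side through a contact with the new hydroxyl, which should lower the barrier slightly.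

For the geometry, the forecaster expected each transferring proton to sit between its two partners, with each partner bond stretched. The forecaster reasoned that nitrogen would hold its proton with a longer bond than oxygen, and that N8-H8 should be the longer of the two distances. It expected O9-H5 to be further advanced, since the carbonyl oxygen should pick up the proton from the water.

A neural network potential named OrbMol v2 produced both energies and geometries. The potential was built to copy ωB97M-V with def2-TZVPD. A small network trained on related steps at the potential's target DFT level corrected each electronic energy. For the energies, the measure is gas-phase electronic energy, from the complex of the two partners. The energy balance of the step is a reaction energy of 0.9 kcal/mol between the minima at either end, where the products lie together as one complex. The climb comes out as a 14.5 kcal/mol barrier. The blind forecast of 15.0 kcal/mol for the barrier came out 0.5 kcal/mol too high. The start is one located arrangement of the partners, in one conformer, which need not be the lowest.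

Now the bonds themselves. Here the bond orders are Wiberg's, from GFN2-xTB. On the two atoms that give and take hydrogen in the ring, the computation returns an O9-H5 bond order of 0.46 at the saddle and an N8-H8 bond order of 0.47. The two bonds to O5 show an H8-O5 bond order of 0.41 and an H5-O5 bond order of 0.38. The carbonyl bond comes with a C2-O9 bond order of 1.31.

The lengths tell the same saddle point in ångström. Around the water oxygen, the breaking bond has an H5-O5 distance of 0.98 Å at the path's reactant end and H5-O5 at 1.26 Å in the transition state. The forming bond there has H8-O5 of length 0.98 Å at the path's end and H8-O5 at 1.26 Å in the transition state.

On the carbonyl oxygen, the optimised structures give O9-H5 measuring 0.98 Å at the path's product end and O9-H5 at 1.17 Å at the saddle. The forecast of 1.20 Å for O9-H5 proved 0.03 Å too long. O9-H5 at the saddle point, 1.17 Å, is shorter than H8-O5, 1.26 Å.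

The ring nitrogen remains. Its bond to the departing hydrogen has N8-H8 of length 1.02 Å at the path's reactant end and N8-H8 at 1.24 Å at the saddle point. The forecast of 1.30 Å for N8-H8 was 0.06 Å too long. Zero-point energy is left out of the electronic energies, and a hydrogen moves in this step.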